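`C/[N+:9]([CH2-:3])=[CH:6]\C.CS[C:2]#[C:7]C>>CS[C:2]1=[C:7](C)[C@@H:6](C)[N:9](C)[CH2:3]1`

`C/[N+:9]([CH2-:3])=[CH:6]\C.CO[C:2]#[C:7]C>>CO[C:2]1=[C:7](C)[C@H:6](C)[N:9](C)[CH2:3]1`

Taken from left to right as drawn, the one reaction is a 1,3-dipolar cycloaddition of an azomethine ylide to an alkyne and so is the other.

Both the methylthio member and the methoxy member start from one and the same azomethine ylide on the left-hand side: a methylene end, C3, carrying the formal negative charge, joined to N9, which carries the formal positive charge and a methyl group. N9 is double-bonded to C6, a carbon with a methyl group of its own. Beside the ylide stands an alkyne, C2 triple-bonded to C7, with a methyl group on C7. The right-hand side of each reaction is one neutral molecule with a ring of five atoms: N9, C3, C2, C7 and C6. It has two bonds that the left-hand side lacks, C6-C7 and C3-C2. No link between two atoms is lost outright: C6-N9 drops to a single bond, C7-C2 drops to a double bond, and the formal charges on C3 and N9 are gone. The one changed group is the one on C2: methylthio, bound through sulfur, in the methylthio member, and methoxy, bound through oxygen, in the methoxy member. On each side it sits directly on C2, an atom whose bonds change: an alkyne carbon on the left, a ring carbon of the C7-C2 double bond on the right.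

Only the level changes; the reaction energies stay electronic and in the gas phase; reactants and products keep the structures optimised at B3LYP-D3(BJ)/def2-SVP, at whichever level their energy is computed; both reaction energies are defined alike: the difference between the separate, relaxed molecules of the two sides, with the left-hand side subtracted; two reaction energies within 1.0 kcal/mol of each other are too close to call; otherwise the more negative one is named as the lower.

The methylthio member has a reaction energy of -88.8 kcal/mol at B3LYP-D3(BJ)/def2-SVP, the methoxy member one of -94.9 kcal/mol: a difference of 6.1 kcal/mol, and the methoxy member lies lower.

For the reaction energy at B3LYP-D3(BJ)/def2-TZVP the calculation returns -81.5 kcal/mol for the methylthio member and -88.3 kcal/mol for the methoxy member; the difference comes to 6.8 kcal/mol, and the lower value belongs to the methoxy member.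

On paper, the methoxy member's reaction forwards and the methylthio member's backwards add up to an exchange, whose energy is the methoxy member's reaction energy less the methylthio member's.

The methylthio member's reaction energy shifts by +7.3 kcal/mol between B3LYP-D3(BJ)/def2-SVP and B3LYP-D3(BJ)/def2-TZVP; the methoxy member's shifts by +6.6 kcal/mol; with its sign, the difference is -6.1 kcal/mol before and -6.8 kcal/mol after the change, 0.7 kcal/mol apart.

For 545 pairs from 374 reactions of the class, the median shift of a reaction energy is 7.3 kcal/mol in size, the median change of a difference 0.5 kcal/mol; eight in ten differences change by 0.9 kcal/mol or less; a lower member can be named at B3LYP-D3(BJ)/def2-SVP in 468 pairs: at B3LYP-D3(BJ)/def2-TZVP the same member is lower in 448, the other in none, and the call is too close in 20; this pair is part of that count.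

Given a further pair from this class, carry the difference at B3LYP-D3(BJ)/def2-SVP over unchanged; eight times out of ten the difference at B3LYP-D3(BJ)/def2-TZVP lies within 0.9 kcal/mol of that; of the 468 ranked pairs the ranking survives in 448; one reaction energy alone shifts by 7.3 kcal/mol in the median, at least double the 0.5 kcal/mol of a difference; agreement between the two settings is counted; the accuracy of either level is a separate matter.

The rule, applied to this pair, misses by 0.7 kcal/mol, within the 0.9 kcal/mol allowed; the methoxy member stays the lower member, at B3LYP-D3(BJ)/def2-SVP and at B3LYP-D3(BJ)/def2-TZVP.

How often such an estimate holds was counted on some computed cases of the class; for further cases it may hold less often.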